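Start with what the forecaster could see. It had the two drawn structures, the list of bonds that change, and the question to be answered. It had no energy, no length and no bond order from any calculation. Put yourself in the same seat for a moment.

The reactant is `C=[C:6]([N:4]=[C:8](C)C)[C:9](C)=O` and the product is `C=[C:6]=[N:4][C:8](C)(C)[C:9](C)=O`. What has to happen? The acetyl carbon C9 is attached to C6 in the reactant and to C8 in the product. C9-C6 breaks. C9-C8 forms. Between the two carbon atoms sits N4. On the drawing, C8-N4 drops to a single bond. C6-N4 rises to a double bond. The reacting atoms C9, C6, N4 and C8 close a ring of four atoms at the transition state. In the product C8 carries two methyl groups and the acetyl group.

How did the forecaster go on from there? The forecaster pictured the acetyl carbon bridging its old partner and its new one in a single cyclic arrangement. It reasoned that a reactant with a conjugated chain would sit below a product with cumulated double bonds. The forecaster concluded that the transition state should therefore lie on the product side. It thought that the two methyl groups on the receiving carbon would make the new bond harder to close. The forecaster judged a small cyclic arrangement with two partial bonds to be costly in itself, and it expected the barrier to be set by that cost. For the geometry, it expected the old bond to be stretched well past a normal single bond, and it expected the new bond to be the shorter of the two.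

Now to the calculation, beginning with geometry. Take the new bond. The optimised product end has C9-C8 measuring 1.55 Å at the product end of the path, and the saddle point has C9-C8 measuring 2.08 Å at the transition state. The forecast of 2.02 Å for C9-C8 is 0.06 Å shorter than the calculated value and counts as a hit.

And the old bond? You begin with C9-C6 measuring 1.52 Å at the reactant end of the path, and at the top of the path you find C9-C6 measuring 2.04 Å at the transition state. On this second distance, the forecast of 2.20 Å for C9-C6 is 0.16 Å longer than the calculated value.

Lengths are one way to look at the saddle point; bond orders are another. A word on terms: by bond order is meant the Wiberg bond order in the IAO basis, by charge the IAO charge, at B3LYP-D3(BJ)/def2-SVP. The computed structure shows a C9-C8 bond order of 0.37 at the transition state and a C9-C6 bond order of 0.36. The two bonds to nitrogen come with a C6-N4 bond order of 1.50 and a C8-N4 bond order of 1.25. How far along is each of the bonds to C9? C9-C8 stands at 40% of its change in bond order, and C9-C6 stands at 64% of its change in bond order. For the pair, the two forming and breaking bonds have made 52% of their change in bond order on average. Where does that place the saddle point on the path? The blind forecast that the transition state would be late does not hold: this is a central transition state.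

You may also ask about the receiving carbon's charge. The calculation has C8 with a charge of 0.20 e at the reactant end of the path and C8 with a charge of 0.06 e at the transition state.

What remains is the energy. The convention comes before any value: unless something else is named, an energy here is an electronic energy at ωB97M-V/def2-TZVP on geometries from B3LYP-D3(BJ)/def2-SVP in the gas phase, and a barrier is counted from the minimum at the reactant end of the path. Between the two ends of the path you find a reaction energy in electronic energy between the minima at the two ends of the path at ωB97M-V/def2-TZVP//B3LYP-D3(BJ)/def2-SVP in the gas phase that comes to 10.9 kcal/mol. How high is the climb to the four-atom ring? The calculation gives an 85.4 kcal/mol barrier in electronic energy above the minimum at the reactant end of the path at ωB97M-V/def2-TZVP//B3LYP-D3(BJ)/def2-SVP in the gas phase. As for the height, the blind forecast of 38.0 kcal/mol for the barrier in electronic energy above the minimum at the reactant end of the path at ωB97M-V/def2-TZVP//B3LYP-D3(BJ)/def2-SVP in the gas phase lies 47.4 kcal/mol under the calculated value.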